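First look at the structures: `COC(OC)/[C:5](=[CH:3]/[O:8][C:7](C)=O)[C:4](C)=[O:6]>>COC(OC)/[C:5]([CH:3]=[O:8])=[C:4](\C)[O:6][C:7](C)=O`. As drawn, from left to right, this step is a 1,5-shift of an acyl group between the two oxygens of an enol ester of a 1,3-dicarbonyl compound.

The forecaster pictured C7 sitting between O8 and O6 with a partial bond to each. I check the drawing atom by atom before going on. On the left, C7 sits on O8, and O8 sits on C3. On the right, C7 sits on O6, and O6 sits on C4. O6-C7 forms. O8-C7 breaks. One bond forms and one breaks, and C7 keeps its methyl and its carbonyl oxygen throughout. The chain has to answer that move. C3-O8 rises to a double bond. C3 ends as an aldehyde carbon. C5-C3 drops to a single bond. C4-C5 rises to a double bond. O6-C4 drops to a single bond. The dimethoxymethyl group on C5 and the methyl on C4 stay attached. Each side carries an ester, one further carbonyl and one carbon-carbon double bond in the chain. I commit to that reading.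

What would someone with only these structures say next? The forecaster reasoned that the two sides were close relatives. It reasoned that each was an enol acetate conjugated with a carbonyl. The transition state should therefore lie roughly midway along the path. The forecaster pictured C7 passing through a geometry close to tetrahedral. Both partial bonds should be well stretched. They should be of similar length, and the forming one should be a little longer. The forecaster argued that a carbonyl oxygen had to become nucleophilic here. It argued that an enol ester oxygen had to leave with no charge to assist it. The forecaster concluded that the barrier would have to pay for both demands. The forecaster guessed a value for the barrier and a value for each bond.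

Now the calculation. The path runs in one stage. Along the path O8-C7 and O6-C7 change together.

I start with the bond that breaks. The path opens with O8-C7 at 1.39 Å at the reactant end of the path. The saddle point shows O8-C7 at 1.75 Å at the transition state. The forecast of 1.92 Å for O8-C7 was 0.17 Å too long.

Next, the bond that forms. The path closes with O6-C7 at 1.38 Å at the product end of the path. Its saddle point shows O6-C7 at 1.72 Å at the transition state. The forecast of 2.00 Å for O6-C7 was 0.28 Å too long.

Lengths are done. Now I want the bonds as counts. By bond order is meant the Wiberg bond order in the IAO basis, by charge the IAO charge, at B3LYP-D3(BJ)/def2-SVP. The two moving bonds appear as O6-C7 with a bond order of 0.49 at the transition state and O8-C7 with a bond order of 0.47. The two chain bonds drawn double on the right appear as C4-C5 with a bond order of 1.31 and C3-O8 with a bond order of 1.44. The two drawn double on the left appear as O6-C4 with a bond order of 1.41 and C5-C3 with a bond order of 1.36. O6-C7 stands at 49% of its change in bond order. O8-C7 stands at 53% of its change in bond order. On average the two forming and breaking bonds stand at 51% of their change in bond order. The pair of moving bonds comes with a synchronicity of 0.97 at the transition state. The blind forecast that the transition state would be central holds: this is a central transition state.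

Last, the energy. Energies are given in electronic energy at ωB97M-V/def2-TZVP//B3LYP-D3(BJ)/def2-SVP in the gas phase, unless something else is named, and a barrier is counted from the reactant at its lowest located minimum. The step as drawn comes with a 3.0 kcal/mol reaction energy in electronic energy between the separate, relaxed molecules of the two sides at ωB97M-V/def2-TZVP//B3LYP-D3(BJ)/def2-SVP in the gas phase. For the climb itself, the calculation gives a 15.6 kcal/mol barrier in electronic energy above the reactant at its lowest located minimum at ωB97M-V/def2-TZVP//B3LYP-D3(BJ)/def2-SVP in the gas phase. The blind forecast of 31.0 kcal/mol for the barrier in electronic energy above the reactant at its lowest located minimum at ωB97M-V/def2-TZVP//B3LYP-D3(BJ)/def2-SVP in the gas phase was 15.4 kcal/mol too high.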